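Start with the drawing, `C/[C:4]([N:8]=[N+:2]=[N-:7])=[N:1]\c1ccc(-c2ccco2)cc1>>C[c:4]1[n:8][n:2][n:7][n:1]1-c1ccc(-c2ccco2)cc1`: C4 carries a methyl group and, through N8, the azide chain, and N1 carries the aryl group, a benzene ring with a furan ring para to N1. The azide chain runs N8, N2, N7, with a formal plus on N2 and a formal minus on N7. N1-C4 is drawn as a double bond and C4-N8 as a single bond. In the product the methyl group still stands on C4 and the aryl group on N1. N7, the free end of the chain, has to reach N1, and N1-N7 is the new bond. The product is drawn with a five-membered ring of one carbon and four nitrogens, and with the formal charges gone.

The step drawn here, read from left to right, is an azide-tetrazole ring closure.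

Open questions for later me: how high is the saddle point between these two minima, how much energy separates the two ends of the path, and how far do those numbers differ from level to level? Note on the geometries: the saddle point and both minima were optimised once, at B3LYP-D3(BJ)/def2-SVP, and every other level here is a single point on those geometries.

What follows is electronic energy at B3LYP-D3(BJ)/def2-SVP in the gas phase wherever nothing else is named, with each barrier counted from the minimum at the reactant end of the path. Begin with the geometry's own level, where the calculation has a 14.0 kcal/mol barrier in electronic energy above the minimum at the reactant end of the path at B3LYP-D3(BJ)/def2-SVP in the gas phase. For the whole step it has a reaction energy of -12.0 kcal/mol in electronic energy between the minima at the two ends of the path at B3LYP-D3(BJ)/def2-SVP in the gas phase.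

Next, leave the dispersion term out and keep the basis set: the step now has a 14.7 kcal/mol barrier in electronic energy above the minimum at the reactant end of the path at B3LYP/def2-SVP//B3LYP-D3(BJ)/def2-SVP in the gas phase. The two ends of the path come with a reaction energy of -11.1 kcal/mol in electronic energy between the minima at the two ends of the path at B3LYP/def2-SVP//B3LYP-D3(BJ)/def2-SVP in the gas phase. At B3LYP-D3(BJ)/def2-SVP, in electronic energy, the D3(BJ) dispersion term moves the barrier, counted from the minimum at the reactant end of the path, by 0.8 kcal/mol, which counts as about the same.

Now change the basis set on that same functional, which brings a 12.7 kcal/mol barrier in electronic energy above the minimum at the reactant end of the path at B3LYP/6-31G(d)//B3LYP-D3(BJ)/def2-SVP in the gas phase. The step there has a reaction energy of -14.5 kcal/mol in electronic energy between the minima at the two ends of the path at B3LYP/6-31G(d)//B3LYP-D3(BJ)/def2-SVP in the gas phase. Set against B3LYP-D3(BJ)/def2-SVP, B3LYP/6-31G(d)//B3LYP-D3(BJ)/def2-SVP lowers the barrier, counted from the minimum at the reactant end of the path, by 1.3 kcal/mol, both in electronic energy in the gas phase.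

Then put the dispersion term back and take another basis set, for a 14.4 kcal/mol barrier in electronic energy above the minimum at the reactant end of the path at B3LYP-D3(BJ)/def2-TZVP//B3LYP-D3(BJ)/def2-SVP in the gas phase. The two minima are separated by a reaction energy of -10.9 kcal/mol in electronic energy between the minima at the two ends of the path at B3LYP-D3(BJ)/def2-TZVP//B3LYP-D3(BJ)/def2-SVP in the gas phase. Set against B3LYP-D3(BJ)/def2-SVP, B3LYP-D3(BJ)/def2-TZVP//B3LYP-D3(BJ)/def2-SVP moves the barrier, counted from the minimum at the reactant end of the path, by 0.4 kcal/mol, which counts as about the same, both in electronic energy in the gas phase.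

Two levels remain, each with a functional and a basis set of its own. The first brings a 15.4 kcal/mol barrier in electronic energy above the minimum at the reactant end of the path at M06-2X/6-31G(d)//B3LYP-D3(BJ)/def2-SVP in the gas phase, and the step has a reaction energy of -19.3 kcal/mol in electronic energy between the minima at the two ends of the path at M06-2X/6-31G(d)//B3LYP-D3(BJ)/def2-SVP in the gas phase. Set against B3LYP-D3(BJ)/def2-SVP, M06-2X/6-31G(d)//B3LYP-D3(BJ)/def2-SVP raises the barrier, counted from the minimum at the reactant end of the path, by 1.4 kcal/mol, both in electronic energy in the gas phase.

The last one brings a 15.2 kcal/mol barrier in electronic energy above the minimum at the reactant end of the path at ωB97X-D/6-311+G(d,p)//B3LYP-D3(BJ)/def2-SVP in the gas phase. Across the whole step it has a reaction energy of -17.1 kcal/mol in electronic energy between the minima at the two ends of the path at ωB97X-D/6-311+G(d,p)//B3LYP-D3(BJ)/def2-SVP in the gas phase. Set against B3LYP-D3(BJ)/def2-SVP, ωB97X-D/6-311+G(d,p)//B3LYP-D3(BJ)/def2-SVP raises the barrier, counted from the minimum at the reactant end of the path, by 1.2 kcal/mol, both in electronic energy in the gas phase.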